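`c1coc([C:1](=[O:5])[SiH3:2])n1>>c1coc([C:1][O:5][SiH3:2])n1`

`COC[C:1](=[O:5])[SiH3:2]>>COC[C:1][O:5][SiH3:2]`

The pair shown is made of two reactions of a single class: each time, from left to right as drawn, a 1,2-shift of silicon from carbon to oxygen in an acylsilane.

Both the oxazol-2-yl member and the methoxymethyl member start from the same reacting core: on the left-hand side, C1 is double-bonded to O5 and single-bonded to Si2, a silicon carrying three hydrogens, and a third substituent completes C1. On the right-hand side, the atoms run in a chain from that substituent through C1 and O5 to Si2, and C1 has two bonds, one to O5 and one to the substituent. Between the two sides, Si2-O5 forms, Si2-C1 is lost and C1-O5 drops to a single bond. The one group that changes is the substituent on C1. In the oxazol-2-yl member it is a five-membered ring holding one oxygen and one nitrogen, joined to C1 through the ring carbon between those two atoms. In the methoxymethyl member it is joined to C1 through a methylene carbon that carries a methoxy group. On each side of each reaction, this group is bonded directly to C1, itself an atom whose bonds change.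

Lower means more negative or less positive, and a lower member is named only where the two differ by more than 1.0 kcal/mol; what is compared throughout is the electronic reaction energy in the gas phase; both reaction energies are defined alike: the difference between the reactant and the product, each at its lowest located minimum, with the left-hand side subtracted; structures are not part of the comparison: reactants and products are those optimised at B3LYP-D3(BJ)/def2-SVP for both levels.

The oxazol-2-yl member's reaction energy at B3LYP/def2-SVP amounts to 33.3 kcal/mol, the methoxymethyl member's to 36.2 kcal/mol; the two differ by 2.9 kcal/mol, with the oxazol-2-yl member the lower.

Taken at B3LYP-D3(BJ)/def2-SVP, the reaction energy is 34.6 kcal/mol in the oxazol-2-yl member's case and 35.6 kcal/mol in the methoxymethyl member's, 1.0 kcal/mol from each other: no lower member is named.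

The methoxymethyl member's reaction energy less the oxazol-2-yl member's equals the energy of an exchange on paper, in which the methoxymethyl member's reaction runs forwards and the oxazol-2-yl member's backwards.

From B3LYP/def2-SVP to B3LYP-D3(BJ)/def2-SVP, +1.3 kcal/mol is the shift of the oxazol-2-yl member's reaction energy and -0.6 kcal/mol that of the methoxymethyl member's; the difference was +2.9 kcal/mol and becomes +1.0 kcal/mol: a change of 1.9 kcal/mol.

For this class the count runs over 98 pairs, which draw on 80 reactions: 0.3 kcal/mol is the median size of a difference's change, 2.1 kcal/mol that of a reaction energy's shift; in eight pairs out of ten the change is 0.5 kcal/mol or less; for the 48 pairs that can be ranked at B3LYP/def2-SVP, the ranking at B3LYP-D3(BJ)/def2-SVP is the same in 45, reversed in none and too close to call in 3; this pair is one of the pairs counted for the class.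

If a further pair from the class is to be judged, the difference at B3LYP/def2-SVP is kept as the estimate at B3LYP-D3(BJ)/def2-SVP, with 0.5 kcal/mol either way covering eight cases out of ten; in 45 of the 48 ranked pairs the lower member stays the same; a difference changes by 0.3 kcal/mol in the median, a reaction energy on its own shifts by 2.1 kcal/mol: at least twice as much; the counts compare one setting with the other and give no verdict on either level.

This pair: a change of 1.9 kcal/mol in the difference, outside the 0.5 kcal/mol that covers eight pairs in ten; the oxazol-2-yl member lies lower at B3LYP/def2-SVP, while at B3LYP-D3(BJ)/def2-SVP no lower member can be named.

How often such an estimate holds was counted on some computed cases of the class; for further cases it may hold less often.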